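`c1coc([C:9](/[CH:5]=[CH:2]\[CH:4]=[CH2:3])=[CH2:8])c1>>c1coc([C:9]2=[CH:5][CH:2]=[CH:4][CH2:3][CH2:8]2)c1`

`c1ccc(O[C:9](/[CH:5]=[CH:2]\[CH:4]=[CH2:3])=[CH2:8])cc1>>c1ccc(O[C:9]2=[CH:5][CH:2]=[CH:4][CH2:3][CH2:8]2)cc1`

As drawn, from left to right, either reaction is a 6 pi electrocyclic ring closure.

The 2-furyl member and the phenoxy member share one open chain of six carbon atoms, a conjugated triene with its double bonds at C9-C8, C2-C5 and C3-C4. The single bonds C5-C9 and C4-C2 link these three. The two chain termini, C3 and C8, are methylene carbons, and in both members they join: C3-C8 forms, and it is the one new bond of each reaction. No bond breaks. C9-C8 drops to a single bond, C2-C5 drops to a single bond, and C3-C4 drops to a single bond. C5-C9 rises to a double bond, and C4-C2 rises to a double bond. The one group that differs stands on C9, an inner atom of the chain, directly next to C8, which gains the new bond. In the 2-furyl member, C9 bears a furan ring, attached through the ring carbon beside the ring oxygen. In the phenoxy member, C9 bears an oxygen atom that carries a phenyl ring. Each product is a six-membered carbocycle with two conjugated double bonds and two neighbouring methylene groups, and the group stays on its ring carbon, C9.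

The energies at both levels rest on the geometries optimised at B3LYP-D3(BJ)/def2-SVP; the barriers are told in electronic energy, in the gas phase; a barrier means, for both members, the height above the reactant at its lowest located minimum; which barrier is the lower is said only for gaps over 1.0 kcal/mol.

For the 2-furyl member the barrier at B3LYP-D3(BJ)/def2-SVP is 23.8 kcal/mol, for the phenoxy member it is 26.9 kcal/mol; the gap is 3.1 kcal/mol, and the lower barrier is the 2-furyl member's.

The 2-furyl member's barrier stands at 27.5 kcal/mol and the phenoxy member's at 29.3 kcal/mol at ωB97M-V/def2-TZVP; between the two lies a gap of 1.8 kcal/mol, the 2-furyl member being the lower.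

The 2-furyl member's barrier moves by +3.7 kcal/mol from B3LYP-D3(BJ)/def2-SVP to ωB97M-V/def2-TZVP, the phenoxy member's by +2.4 kcal/mol; the phenoxy member's barrier less the 2-furyl member's makes a gap of +3.1 kcal/mol before the change and of +1.8 kcal/mol after, a move of 1.3 kcal/mol.

With 108 pairs of 88 reactions of this class counted, barriers move by 2.4 kcal/mol in the median, gaps by 0.7 kcal/mol, each taken without its sign; in eight of ten pairs the gap moves by 1.4 kcal/mol at most; 74 of the pairs have a gap that is called at B3LYP-D3(BJ)/def2-SVP: at ωB97M-V/def2-TZVP the order is kept in 47 of these, turned round in none and too close to call in 27; this pair is one of those counted.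

If a further pair of this class is in question, the estimate of the gap at ωB97M-V/def2-TZVP is the gap at B3LYP-D3(BJ)/def2-SVP, to within 1.4 kcal/mol in eight cases of ten; a barrier by itself moves by 2.4 kcal/mol in the median, at least twice as far as a gap (0.7 kcal/mol); how true either level is lies outside these numbers.

This pair's own move of the gap, 1.3 kcal/mol, lies within the 1.4 kcal/mol of eight in ten; and the order stands: the lower barrier is the 2-furyl member's at B3LYP-D3(BJ)/def2-SVP and at ωB97M-V/def2-TZVP.

How often such an estimate holds was counted on some computed cases of the class; for further cases it may hold less often.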